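How high is the barrier for moving the oxygen of `C[CH2:6][OH:4]` onto `[H]/N=C\[N:9](N)O`, to give `CC` and `[H]/N=C\[N+](N)([O-])O`, at each of four levels of theory?

O4-N9 forms, C6-H4 forms, O4-H4 breaks and C6-O4 breaks. Two bonds are made and two are lost, and all four touch O4 or H4. O4 starts between C6 and H4 and ends on N9 alone. H4 ends on C6, which becomes a methyl carbon. N9 starts with three neighbours: a nitrogen, an oxygen and a carbon. With O4 it has four, and the drawn product carries a formal positive charge on N9 and a formal negative charge on O4.

The saddle point of this step and the minima on both sides were optimised at B3LYP-D3(BJ)/def2-SVP in the gas phase. Every other level is a single point on those structures. Three questions are open. What barrier does each level give? What reaction energy does each level give? How far does each barrier stand from the one at the optimisation level?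

Here energies are given in electronic energy at B3LYP-D3(BJ)/def2-SVP in the gas phase, unless something else is named, and a barrier is counted from the separated molecules. For the saddle point as optimised, the calculation gives a barrier in electronic energy above the separated molecules at B3LYP-D3(BJ)/def2-SVP in the gas phase that comes to 82.3 kcal/mol. The first single point yields a barrier in electronic energy above the separated molecules at B3LYP/def2-SVP//B3LYP-D3(BJ)/def2-SVP in the gas phase that comes to 85.4 kcal/mol. The second yields a barrier in electronic energy above the separated molecules at M06-2X/def2-TZVP//B3LYP-D3(BJ)/def2-SVP in the gas phase that comes to 95.5 kcal/mol. The third comes out with a barrier in electronic energy above the separated molecules at ωB97M-V/def2-TZVP//B3LYP-D3(BJ)/def2-SVP in the gas phase that comes to 93.1 kcal/mol.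

Now the whole step, from one side to the other. The optimisation level has a reaction energy in electronic energy between the separate, relaxed molecules of the two sides at B3LYP-D3(BJ)/def2-SVP in the gas phase that comes to 34.7 kcal/mol. The first single point yields a reaction energy in electronic energy between the separate, relaxed molecules of the two sides at B3LYP/def2-SVP//B3LYP-D3(BJ)/def2-SVP in the gas phase that comes to 35.5 kcal/mol. Next comes a reaction energy in electronic energy between the separate, relaxed molecules of the two sides at M06-2X/def2-TZVP//B3LYP-D3(BJ)/def2-SVP in the gas phase that comes to 38.8 kcal/mol. The third computed value is a reaction energy in electronic energy between the separate, relaxed molecules of the two sides at ωB97M-V/def2-TZVP//B3LYP-D3(BJ)/def2-SVP in the gas phase that comes to 36.3 kcal/mol.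

That leaves the distance between the barriers, taken in the same order. To begin, in electronic energy in the gas phase, the change from B3LYP-D3(BJ)/def2-SVP to B3LYP/def2-SVP//B3LYP-D3(BJ)/def2-SVP raises the barrier, counted from the separated molecules, by 3.1 kcal/mol. Next, in electronic energy in the gas phase, the change from B3LYP-D3(BJ)/def2-SVP to M06-2X/def2-TZVP//B3LYP-D3(BJ)/def2-SVP raises the barrier, counted from the separated molecules, by 13.2 kcal/mol. Finally, in electronic energy in the gas phase, the change from B3LYP-D3(BJ)/def2-SVP to ωB97M-V/def2-TZVP//B3LYP-D3(BJ)/def2-SVP raises the barrier, counted from the separated molecules, by 10.8 kcal/mol.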